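`C[C@@:8]1([CH:1]=O)[CH:2]=[CH:3][CH:9]=[C:5]1C1CCCC1>>C[C:8]1=[C:5](C2CCCC2)[CH:9]=[CH:3][C@H:2]1[CH:1]=O`

`C[C@:8]1([CH:1]=O)[CH:2]=[CH:3][CH:9]=[C:5]1C(F)(F)F>>C[C:8]1=[C:5](C(F)(F)F)[CH:9]=[CH:3][C@@H:2]1[CH:1]=O`

The two reactions shown share their class: either one, taken from left to right as drawn, is a [1,5]-sigmatropic shift of an acyl group around a cyclopentadiene ring.

Common to the cyclopentyl member and the trifluoromethyl member is the left-hand frame: a ring of C8, C2, C3, C9 and C5, with double bonds between C2 and C3 and between C9 and C5, and with a methyl group and a formyl group on C8, the formyl carbon being C1. Each right-hand side is an isomer of its left-hand side, with the formyl group on C2. In both reactions C1-C2 is a new bond and C1-C8 is lost. C8-C5 rises to a double bond, and C3-C9 rises to a double bond. C2-C3 drops to a single bond, and C9-C5 drops to a single bond.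

The one group that is changed stands on C5: a cyclopentyl ring in the cyclopentyl member, a carbon with three fluorine atoms in the trifluoromethyl member. On each side of each reaction this group is attached to C5, itself an atom whose ring bonds change. C5 is bonded to C8, an end of C1-C8, and one ring atom, C8, separates C5 from C2, an end of C1-C2.

Lower means more negative or less positive, and a lower member is named only where the two differ by more than 1.0 kcal/mol; the reaction energies compared are electronic ones, for the gas phase; the same structures, those optimised at B3LYP-D3(BJ)/def2-SVP, are used at both levels; both reaction energies are defined alike: the difference between the reactant and the product, each at its lowest located minimum, with the left-hand side subtracted.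

The reaction energies at B3LYP/def2-SVP are -1.8 kcal/mol (the cyclopentyl member) and -0.3 kcal/mol (the trifluoromethyl member): a difference of 1.5 kcal/mol, and the cyclopentyl member lies lower.

For the reaction energy at B3LYP-D3(BJ)/def2-SVP the calculation returns 0.1 kcal/mol for the cyclopentyl member and 0.7 kcal/mol for the trifluoromethyl member: a difference of 0.6 kcal/mol, too close to call.

Run the trifluoromethyl member's reaction forwards and the cyclopentyl member's backwards, on paper: the energy of that exchange is the trifluoromethyl member's reaction energy less the cyclopentyl member's.

Putting B3LYP-D3(BJ)/def2-SVP in place of B3LYP/def2-SVP shifts the cyclopentyl member's reaction energy by +1.9 kcal/mol and the trifluoromethyl member's by +1.0 kcal/mol: the difference goes from +1.5 kcal/mol to +0.6 kcal/mol, a change of 0.9 kcal/mol.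

Within the class (155 counted pairs from 129 reactions), by size, reaction energies shift by 0.9 kcal/mol in the median and differences change by 0.3 kcal/mol; eight in ten differences change by no more than 0.8 kcal/mol; 77 pairs can be ranked at B3LYP/def2-SVP, and at B3LYP-D3(BJ)/def2-SVP the ranking is unchanged in 66, reversed in none and lost, as too close, in 11; that count includes this pair.

In the case of one more pair from this class, take the difference as it stands at B3LYP/def2-SVP and use that value at B3LYP-D3(BJ)/def2-SVP: eight pairs out of ten stay within 0.8 kcal/mol; the ranking is kept in 66 of 77 ranked pairs; for a single reaction energy the median shift is 0.9 kcal/mol, two times the difference's 0.3 kcal/mol or more; the counts compare one setting with the other and give no verdict on either level.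

This pair: a change of 0.9 kcal/mol in the difference, outside the 0.8 kcal/mol that covers eight pairs in ten; the ranking that can be given at B3LYP/def2-SVP, with the cyclopentyl member lower, is too close to call at B3LYP-D3(BJ)/def2-SVP.

How often such an estimate holds was counted on some computed cases of the class; for further cases it may hold less often.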